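Which new bond does this ring start from? I begin with the drawing: `CCOC(=O)[C:8]#[N+:4][N-:5]C.CN(C)[C:9]#[N:2]>>CCOC(=O)[c:8]1[n:4][n:5](C)[c:9](N(C)C)[n:2]1`.

As drawn, from left to right, this step is a 1,3-dipolar cycloaddition of a nitrile imine to a cyano group.

Partner A is `CCOC(=O)[C:8]#[N+:4][N-:5]C`, which bears N4, N5 and C8, and partner B is `CN(C)[C:9]#[N:2]`, which bears N2 and C9.

I read the atoms one by one. C8 bears the ester group and is triply bonded to N4. N4 carries the positive formal charge. N5 carries the negative one, and a methyl group as well. C9 bears the dimethylamino group and is triply bonded to N2. Two bonds form: C8-N2 and N5-C9. That closes a five-membered ring of C8, N4, N5, C9 and N2. Three things are open. How long are the new bonds at the saddle point? Which partner hands over electrons? What does the bending cost?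

Lengths come first. The optimised structure has C8-N2 at 2.02 Å and N5-C9 at 2.80 Å at the transition state. For progress I take one yardstick: by bond order is meant the Wiberg bond order in the IAO basis, by charge the IAO charge, at B3LYP-D3(BJ)/def2-SVP. How far has each new bond come? I find a bond order of 0.30 for C8-N2 at the transition state and a bond order of 0.06 for N5-C9. The two forming bonds have made 14% of their change in bond order on average. Now I turn to the bonds already there. The saddle point has a bond order of 1.95 for C8-N4 and a bond order of 2.57 for N2-C9. This is an early transition state.

Now the sequence, my opening question. Along the path N5-C9 lags behind C8-N2. The path runs in two stages through a single transition state, with no minimum between them.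

Which way does charge go? Partner B has given up 0.16 e of charge at the transition state, and partner A has taken up 0.16 e of charge at the transition state. I check the frontier orbitals next. The gap from the HOMO of partner A to the LUMO of partner B at B3LYP-D3(BJ)/def2-SVP, 7.5 eV, is larger than the gap from the HOMO of partner B to the LUMO of partner A at B3LYP-D3(BJ)/def2-SVP, 5.4 eV.

Now the height of the step. Unless something else is named, barriers are counted from the separated molecules and given in electronic energy with zero-point energy, in the gas phase, at ωB97M-V/def2-TZVP//B3LYP-D3(BJ)/def2-SVP. The calculation arrives at a 6.3 kcal/mol barrier at ωB97M-V/def2-TZVP//B3LYP-D3(BJ)/def2-SVP in the gas phase, in electronic energy with zero-point energy, above the separated molecules. What does the change of shape cost each partner? The electronic distortion energy of partner B at B3LYP-D3(BJ)/def2-SVP in the gas phase, 0.9 kcal/mol, is smaller than that of partner A, 13.9 kcal/mol. The bent partners then meet with an electronic interaction energy of -13.8 kcal/mol between the two distorted partners at the transition state at B3LYP-D3(BJ)/def2-SVP in the gas phase. Where does the step end? It ends at a -83.4 kcal/mol reaction energy at ωB97M-V/def2-TZVP//B3LYP-D3(BJ)/def2-SVP in the gas phase, in electronic energy with zero-point energy, between the separate, relaxed molecules of the two sides.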